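`C[NH:1][N:7](C)[CH2:8][CH:3]=O`

Drawn out, the starting molecule is a hydrazine with a methyl group on each nitrogen and a methylene group on N7 that carries an aldehyde group: `C[NH:1][N:7](C)[CH2:8][CH:3]=O>>C[N:7]=[CH2:8].C[NH:1][CH:3]=O`.

What changes in this step is this: a carbon-nitrogen bond forms, a carbon-carbon bond breaks, a nitrogen-nitrogen bond breaks and a carbon-nitrogen single bond becomes a double bond; the class of this step holds steps that start from one molecule, taken from a public data set and computed anew, that share one pattern of such changes with it. In the steps of one class the same bonds change and the same ones share an atom; the members have at most 9 non-hydrogen atoms.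

N1 carries its methyl group, one hydrogen and the bond to N7. N7 is bonded to N1, to a methyl group and to C8. C8 is a methylene carbon with two hydrogens, and it links N7 to C3. C3 is the aldehyde carbon, with one hydrogen and a double bond to oxygen. The four reacting atoms run as a chain, N1, N7, C8, C3, with the hydrogen-bearing nitrogen at one end and the aldehyde carbon at the other.

One molecule goes in and two come out. N1-C3 forms, joining the two ends of the chain. C8-C3 breaks and N7-N1 breaks, which gives two separate molecules. C8-N7 rises to a double bond. At the saddle point the reacting atoms N1, N7, C8 and C3 form a ring of four atoms.

One product is the imine `[CH2:8]=[N:7]C`, with C8 as a methylene end on the new double bond to N7. The other is the formamide `C[NH:1][CH:3]=O`, in which C3 now bears N1 in place of C8.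

B3LYP-D3(BJ)/def2-SVP for energies, geometries and harmonic frequencies alike, an ideal gas at 298.15 K and 1 atm; in this class one molecule passes through the saddle point, and barriers count from the minimum at the reactant end of the path. To reach a free energy of activation the electronic barrier is corrected for zero-point energy, for thermal enthalpy and, through minus the temperature times its change, for entropy. The electronic barrier of this step, 54.5 kcal/mol, becomes 52.7 kcal/mol in free energy: the correction amounts to -1.8 kcal/mol. In the 55 steps counted for this class the median correction is -2.7 kcal/mol, four in five from -4.3 kcal/mol to -1.0 kcal/mol; this step's correction lies inside that range. A margin of 1.7 kcal/mol around the electronic barrier less 2.7 kcal/mol took in at least four in five of these steps: keep it for a further step. Tried on this step: 54.5 kcal/mol with 2.7 kcal/mol taken off comes to 51.8 kcal/mol; the calculation gives 52.7 kcal/mol: 0.9 kcal/mol off, inside the margin.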